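In the step `CCOC(=O)[C:6]1([S@@:9](C)=[O:1])CC[CH2:7]1>>CCOC(=O)[C:6]1=[CH:7]CC1.C[S:9][OH:1]`, C6 is a carbon of a four-membered ring with no hydrogen on it, and it carries two groups: an ethyl ester group and the sulfur S9, which in turn holds a methyl group and O1. Its ring neighbour C7 carries H7 and one further hydrogen, and the two remaining ring atoms are methylene carbons. As drawn, from left to right, this step is a sulfoxide syn elimination.

Reading across the arrow, H7 passes from C7 to O1, so H7-C7 breaks and H7-O1 forms. C6-S9 breaks as well, S9-O1 drops from a double to a single bond, and C7-C6 rises to a double bond within the ring, which has four members on both sides of the arrow. The ester group stays on C6 in the ring product `CCOC(=O)[C:6]1=[CH:7]CC1`, and the sulfur departs with its methyl group, O1 and H7 in the small molecule `CSO`.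

How high is the barrier to this change? How far does that number differ from one level of theory to another while the structures stay as they are? And what does each level give for the energy between the two sides of the equation? The saddle point and the minima on both sides were optimised at B3LYP-D3(BJ)/def2-SVP in gas phase, and each other level named here is a single point on those structures. The optimised saddle point has the s-trans shape: the non-reacting carbonyl group on C6 has its oxygen on the side of its bond to C6 away from the forming double bond C7-C6.

Energies are given in electronic energy at B3LYP-D3(BJ)/def2-SVP in the gas phase and a barrier is counted from the reactant at its lowest located minimum, unless something else is named. The step has a 25.0 kcal/mol barrier in electronic energy above the reactant at its lowest located minimum at B3LYP-D3(BJ)/def2-SVP in the gas phase. A first single point yields a 34.1 kcal/mol barrier in electronic energy above the reactant at its lowest located minimum at PBE0-D3(BJ)/def2-TZVP//B3LYP-D3(BJ)/def2-SVP in the gas phase. The next one yields a 30.7 kcal/mol barrier in electronic energy above the reactant at its lowest located minimum at ωB97X-D/def2-SVP//B3LYP-D3(BJ)/def2-SVP in the gas phase. The final single point yields a 37.8 kcal/mol barrier in electronic energy above the reactant at its lowest located minimum at ωB97X-D/def2-TZVP//B3LYP-D3(BJ)/def2-SVP in the gas phase.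

Now the two ends of the step. The calculation arrives at a 17.2 kcal/mol reaction energy in electronic energy between the separate, relaxed molecules of the two sides at B3LYP-D3(BJ)/def2-SVP in the gas phase. Its first single-point counterpart is a 26.4 kcal/mol reaction energy in electronic energy between the separate, relaxed molecules of the two sides at PBE0-D3(BJ)/def2-TZVP//B3LYP-D3(BJ)/def2-SVP in the gas phase. Then comes a 16.5 kcal/mol reaction energy in electronic energy between the separate, relaxed molecules of the two sides at ωB97X-D/def2-SVP//B3LYP-D3(BJ)/def2-SVP in the gas phase. The sequence closes with a 22.6 kcal/mol reaction energy in electronic energy between the separate, relaxed molecules of the two sides at ωB97X-D/def2-TZVP//B3LYP-D3(BJ)/def2-SVP in the gas phase.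

What separates each barrier from the one at the level of the optimisation? Taking the levels in the same sequence, in electronic energy in the gas phase, the change from B3LYP-D3(BJ)/def2-SVP to PBE0-D3(BJ)/def2-TZVP//B3LYP-D3(BJ)/def2-SVP raises the barrier, counted from the reactant at its lowest located minimum, by 9.1 kcal/mol. Next, in electronic energy in the gas phase, the change from B3LYP-D3(BJ)/def2-SVP to ωB97X-D/def2-SVP//B3LYP-D3(BJ)/def2-SVP raises the barrier, counted from the reactant at its lowest located minimum, by 5.7 kcal/mol. Finally, in electronic energy in the gas phase, the change from B3LYP-D3(BJ)/def2-SVP to ωB97X-D/def2-TZVP//B3LYP-D3(BJ)/def2-SVP raises the barrier, counted from the reactant at its lowest located minimum, by 12.8 kcal/mol.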